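In `COC(=O)[C:9]#[N+:4][O-:1]` an ester group sits on C9, and C9 is triple-bonded to N4, which carries O1; N4 bears the formal plus charge and O1 the formal minus. In `COC(=O)[C:7]#[C:8]C(F)(F)F` an ester group sits on C7 and a trifluoromethyl group on C8, with a triple bond between C7 and C8. Drawn as a whole, the step is `COC(=O)[C:9]#[N+:4][O-:1].COC(=O)[C:7]#[C:8]C(F)(F)F>>COC(=O)[c:9]1[n:4][o:1][c:8](C(F)(F)F)[c:7]1C(=O)OC`.

As drawn, from left to right, this step is a 1,3-dipolar cycloaddition of a nitrile oxide to an alkyne.

C9-C7 forms and O1-C8 forms, so a ring of five atoms closes in the product, with the esters on C9 and C7 and the trifluoromethyl group on C8.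

The forecaster reasoned that both partners were electron-poor and that neither pairing of frontier orbitals would be ideal. It thought that this shared electron deficiency and the trifluoromethyl group at the forming ring would raise the barrier somewhat. The forecaster expected a strongly exothermic step because two pi bonds would become two sigma bonds.

Now for the height of the climb. The setting, unless another is named: electronic energy, ωB97M-V/def2-TZVP//B3LYP-D3(BJ)/def2-SVP, the gas phase, with a barrier measured from the separated molecules. On that footing the calculation gives a 9.4 kcal/mol barrier at ωB97M-V/def2-TZVP//B3LYP-D3(BJ)/def2-SVP in the gas phase, in electronic energy, above the separated molecules. As for this first figure, the blind forecast of 14.0 kcal/mol for the barrier in electronic energy above the separated molecules at ωB97M-V/def2-TZVP//B3LYP-D3(BJ)/def2-SVP in the gas phase was 4.6 kcal/mol too high.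

A chemist planning a reaction will ask what the other kinds of energy make of the same saddle point. With zero-point energy in the count, the step shows a 9.8 kcal/mol barrier at ωB97M-V/def2-TZVP//B3LYP-D3(BJ)/def2-SVP in the gas phase, in electronic energy with zero-point energy, above the separated molecules. Enthalpy comes next, with a 9.5 kcal/mol barrier at ωB97M-V/def2-TZVP//B3LYP-D3(BJ)/def2-SVP in the gas phase, in enthalpy, above the separated molecules. The free energy stands at a 23.7 kcal/mol barrier at ωB97M-V/def2-TZVP//B3LYP-D3(BJ)/def2-SVP in the gas phase, in free energy (harmonic, 1 atm), above the separated molecules. The treatment of the low modes brings a 24.2 kcal/mol barrier at ωB97M-V/def2-TZVP//B3LYP-D3(BJ)/def2-SVP in the gas phase, in free energy (low modes after Grimme, 1 atm), above the separated molecules.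

A standard state says at what pressure or concentration each species is counted in a free energy; for dissolved species the usual reference is a fixed concentration.

On the concentration reference the calculation has a 21.8 kcal/mol barrier at ωB97M-V/def2-TZVP//B3LYP-D3(BJ)/def2-SVP in the gas phase, in free energy (harmonic, 1 M), above the separated molecules. Its low-mode counterpart is a 22.3 kcal/mol barrier at ωB97M-V/def2-TZVP//B3LYP-D3(BJ)/def2-SVP in the gas phase, in free energy (low modes after Grimme, 1 M), above the separated molecules.

The other zero is the pair of partners already lying together at the reactant end of the path. The same saddle point then carries a 16.2 kcal/mol barrier at ωB97M-V/def2-TZVP//B3LYP-D3(BJ)/def2-SVP in the gas phase, in electronic energy, above the complex of the two partners. That zero also gives a 16.4 kcal/mol barrier at ωB97M-V/def2-TZVP//B3LYP-D3(BJ)/def2-SVP in the gas phase, in free energy (low modes after Grimme, 1 atm), above the complex of the two partners.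

How far apart do the two zeros lie? Counted from the complex of the two partners the barrier in electronic energy at B3LYP-D3(BJ)/def2-SVP in the gas phase is 9.5 kcal/mol higher than counted from the separated molecules. The depth of the complex is no sharp number here: in a double-zeta basis close partners borrow each other's basis functions, and that lowers both the complex and the transition state by a few kcal/mol against the separated molecules.

Now the far end of the path, the ring itself. The cheaper level gives a reaction energy of -74.2 kcal/mol at B3LYP-D3(BJ)/def2-SVP in the gas phase, in electronic energy, between the minima at the two ends of the path. The calculation finds a reaction energy of -82.3 kcal/mol at ωB97M-V/def2-TZVP//B3LYP-D3(BJ)/def2-SVP in the gas phase, in electronic energy, between the minima at the two ends of the path. The free partners show a reaction energy of -89.2 kcal/mol at ωB97M-V/def2-TZVP//B3LYP-D3(BJ)/def2-SVP in the gas phase, in electronic energy, between the separate, relaxed molecules of the two sides. The blind forecast of -72.0 kcal/mol for the reaction energy in electronic energy between the separate, relaxed molecules of the two sides at ωB97M-V/def2-TZVP//B3LYP-D3(BJ)/def2-SVP in the gas phase was 17.2 kcal/mol too high.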